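What the forecaster could see was a drawing, and what it could not see was any number: two molecules with labelled atoms, the bonds that change, and the question put to it. The drawing is `c1ccc([N-:6][N+:9]#[CH:1])cc1.CCOC(=O)[C:2]#[CH:7]>>CCOC(=O)[c:2]1[n:6](-c2ccccc2)[n:9][cH:1][cH:7]1`. As drawn, from left to right, this step is a 1,3-dipolar cycloaddition of a nitrile imine to an alkyne. Partner A is `[CH:1]#[N+:9][N-:6]c1ccccc1`, which bears C1, N6 and N9, and partner B is `[CH:7]#[C:2]C(=O)OCC`, which bears C2 and C7.

Read the drawing the way you would read any scheme before planning a reaction. In partner A, the terminal carbon C1 is triply bonded to N9, which carries the positive charge. N9 is joined to N6, which carries the negative charge and the phenyl ring. In partner B, the triple bond runs between C7, the terminal carbon with its hydrogen, and C2, which carries the ester group. Two new bonds form, C1-C7 and N6-C2. The product is a five-membered ring with the phenyl group on a nitrogen and the ester group on the carbon next to it.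

From the structures one would expect the ester group to polarise the triple bond of partner B. That should leave C7 as the site a nucleophilic carbon would attack most readily. The forecaster reasoned that the largest orbital coefficient on the dipole would sit on C1. It reasoned that the phenyl ring on N6 would calm the dipole and delay the N6-C2 contact. The forecaster expected C1-C7 to lead and N6-C2 to lag, with the C1-C7 contact clearly the shorter of the two. The product ring should not yet have developed at the saddle point, so the forecaster expected an early transition state. The forecaster argued that a strong orbital match between an electron-rich dipole and an electron-poor alkyne should make the addition fast. The forecaster inferred from this a figure for the barrier above the complex of the two partners.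

What does the top of the pass look like? The optimised structure is a saddle point, with a single imaginary frequency of 359i cm-1. The two distances across the gap are what I want to see next. At the carbon end of the dipole the structure has C1-C7 at 2.27 Å at the transition state. The forecast of 2.15 Å for C1-C7 proved 0.12 Å too short, which counts as a hit. At the nitrogen end the distance is N6-C2 at 2.61 Å: the forecast of 2.50 Å for N6-C2 proved 0.11 Å too short, which counts as a hit. In the finished ring the path ends with C1-C7 at 1.41 Å at the product end of the path and N6-C2 at 1.38 Å.

How far have the bonds come by the top of the climb? Here by bond order is meant the Wiberg bond order in the IAO basis, by charge the IAO charge, at B3LYP-D3(BJ)/def2-SVP. The two new contacts stand at a bond order of 0.25 for C1-C7 at the transition state and a bond order of 0.12 for N6-C2. The two old multiple bonds stand at a bond order of 2.12 for C1-N9 and a bond order of 2.61 for C7-C2. C1-C7 has covered 18% of the way to its product bond order, and N6-C2 has covered 9% of the way to its product bond order. The two forming bonds have made 13% of their change in bond order on average. The blind forecast that the transition state would be early holds: the transition state is early. Along the path the bonds change in one stage. Of the stretching of the two forming bonds in the imaginary mode, C1-C7 makes up 89%.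

Next come the electrons. On the orbitals of the separate partners, the gap from the HOMO of partner B to the LUMO of partner A at B3LYP-D3(BJ)/def2-SVP, 6.3 eV, is larger than the gap from the HOMO of partner A to the LUMO of partner B at B3LYP-D3(BJ)/def2-SVP, 4.6 eV. As for the balance of charge between the two molecules, partner A has given up 0.10 e of charge at the transition state, and partner B has taken up 0.10 e of charge at the transition state.

That leaves the energy, which is what decides whether a reaction is worth setting up. For what comes now, unless the sentence names something else, read every energy as free energy (harmonic, 1 atm) at M06-2X/def2-TZVP on geometries from B3LYP-D3(BJ)/def2-SVP in the gas phase and every barrier as measured from the complex of the two partners. Bending the two molecules into shape comes at a price: the electronic distortion energy of partner B at B3LYP-D3(BJ)/def2-SVP in the gas phase, 4.3 kcal/mol, is smaller than that of partner A, 7.4 kcal/mol. Against that bill stands an electronic interaction energy of -13.7 kcal/mol between the two distorted partners at the transition state at B3LYP-D3(BJ)/def2-SVP in the gas phase. The step as a whole carries a reaction energy of -95.6 kcal/mol at M06-2X/def2-TZVP//B3LYP-D3(BJ)/def2-SVP in the gas phase, in free energy (harmonic, 1 atm), between the minima at the two ends of the path. The climb itself comes out as an 11.4 kcal/mol barrier at M06-2X/def2-TZVP//B3LYP-D3(BJ)/def2-SVP in the gas phase, in free energy (harmonic, 1 atm), above the complex of the two partners. The blind forecast of 13.0 kcal/mol for the barrier in free energy (harmonic, 1 atm) above the complex of the two partners at M06-2X/def2-TZVP//B3LYP-D3(BJ)/def2-SVP in the gas phase proved 1.6 kcal/mol too high, which counts as a hit.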